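Question: starting from the drawn structures of `Fc1c(F)c(F)c([N:6]=[N+:1]=[N-:7])c(F)c1F.CN(C)[C:8]#[N:3]>>CN(C)[c:8]1[n:6](-c2c(F)c(F)c(F)c(F)c2F)[n:1][n:7][n:3]1`, describe how this step runs and give its barrier.

How far has each new bond come at the transition state, and how high does that point lie?

As drawn, from left to right, this step is a 1,3-dipolar cycloaddition of an organic azide to a cyano group.

Partner A is `[N-:7]=[N+:1]=[N:6]c1c(F)c(F)c(F)c(F)c1F`, which bears N1, N6 and N7, and partner B is `CN(C)[C:8]#[N:3]`, which bears N3 and C8.

Read the structures atom by atom. N6 is the azide nitrogen that carries the aryl ring with its five fluorine atoms, N1 stands between N6 and N7, and N7 is the terminal nitrogen. In partner B, C8 is the cyano carbon, which carries the dimethylamino group, and N3 is the cyano nitrogen. Two bonds form, N6-C8 and N7-N3, and no drawn bond breaks. The product holds a five-membered ring of one carbon and four nitrogen atoms. In it the aryl ring stays on N6 and the dimethylamino group stays on C8.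

The drawing leaves several matters open. Do the two bonds form in the same step, with no intermediate between them? Does one run ahead of the other? Which partner gives electrons to which? What does it cost to bend each partner into the shape of the saddle point?

At the transition state the reacting atoms form a ring of five atoms. The optimised structure has a single imaginary frequency of 406i cm-1 and lengths of 2.14 Å for N6-C8 and 1.80 Å for N7-N3 at the transition state.

For the progress of each bond, bond orders are Wiberg bond orders in the IAO basis and charges are IAO charges. Which new bond has come further? The bond order of N7-N3 at the transition state, 0.57, is larger than that of N6-C8, 0.28. On the way to the ring, N6-C8 has covered 23% of the way to its product bond order at the transition state, and N7-N3 has covered 44% of the way to its product bond order. What of the sequence? Along the path N6-C8 lags behind N7-N3, and along the path the bonds change in one stage. Where does the saddle point lie between the two ends? The two forming bonds have made 34% of their change in bond order on average at the transition state, and the transition state is early. In the azide chain and the cyano group, the saddle point shows N6-N1 with a bond order of 1.33 at the transition state, N1-N7 with a bond order of 1.98 and C8-N3 with a bond order of 2.31.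

Which partner gives the electrons? At this point partner B has given up 0.19 e of charge at the transition state, and partner A has taken up 0.19 e of charge at the transition state. The frontier orbitals offer two pairings, and the gap from the HOMO of partner A to the LUMO of partner B at B3LYP-D3(BJ)/def2-SVP, 7.9 eV, is larger than the gap from the HOMO of partner B to the LUMO of partner A at B3LYP-D3(BJ)/def2-SVP, 4.9 eV.

The energies come next. Unless something else is named, an energy here is an electronic energy at B3LYP-D3(BJ)/def2-SVP in the gas phase and a barrier is counted from the complex of the two partners. What does the bending cost? The electronic distortion energy of partner B at B3LYP-D3(BJ)/def2-SVP in the gas phase, 9.1 kcal/mol, is smaller than that of partner A, 30.6 kcal/mol. Once bent, the two partners meet with an electronic interaction energy of -20.3 kcal/mol between the two distorted partners at the transition state at B3LYP-D3(BJ)/def2-SVP in the gas phase.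

How high is the saddle point? The calculation gives a barrier that comes to 26.7 kcal/mol above the complex of the two partners, in electronic energy at B3LYP-D3(BJ)/def2-SVP in the gas phase.

Where does the step end? The path closes with a reaction energy that comes to -23.2 kcal/mol between the minima at the two ends of the path, in electronic energy at B3LYP-D3(BJ)/def2-SVP in the gas phase.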